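How high is the barrier for this step, and which of the several numbers should I call the barrier?

Start with the drawing: `COc1ccc([C:4]2=[CH:2][CH2:9][C:6](=O)[O:3][C@@H:8]2C)cc1>>COc1ccc(/[C:4]([CH:2]=[CH2:9])=[CH:8]/C)cc1.O=[C:6]=[O:3]`. A para-methoxyphenyl group sits on C4, and a methyl group sits on C8. C6 carries the carbonyl oxygen and is bound to O3. C9 is a methylene group between C2 and C6. The ring of the reactant has six atoms. Two bonds break, C9-C6 and C8-O3.

The step drawn here, read from left to right, is a retro-hetero-Diels-Alder loss of carbon dioxide from a 3,6-dihydro-2-pyranone to a diene.

From the structures one would expect both bonds to break in one event, with no intermediate along the way. The forecaster reasoned that two sigma bonds had to be largely broken at the top of the climb. It reasoned that the very strong second carbon-oxygen pi bond of carbon dioxide should make the extrusion easier. The forecaster judged that the two lost sigma bonds would be nearly repaid by the new carbon-carbon pi bond and the new carbon-oxygen pi bond. It expected the aryl group's conjugation with the diene to tip the balance slightly downhill.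

For everything below, barriers are counted from the reactant at its lowest located minimum; unless something else is named they are given in electronic energy, in the gas phase, at ωB97M-V/def2-TZVP//B3LYP-D3(BJ)/def2-SVP. Take the bare electronic energy to begin with: the calculation has a 51.0 kcal/mol barrier in electronic energy above the reactant at its lowest located minimum at ωB97M-V/def2-TZVP//B3LYP-D3(BJ)/def2-SVP in the gas phase. The blind forecast of 36.0 kcal/mol for the barrier in electronic energy above the reactant at its lowest located minimum at ωB97M-V/def2-TZVP//B3LYP-D3(BJ)/def2-SVP in the gas phase lies 15.0 kcal/mol under the calculated value.

Now we can walk from that kind of energy to the next. Zero-point energy is the vibrational energy that a molecule keeps even at absolute zero. With that term included, the calculation has a 48.2 kcal/mol barrier in electronic energy with zero-point energy above the reactant at its lowest located minimum at ωB97M-V/def2-TZVP//B3LYP-D3(BJ)/def2-SVP in the gas phase. Enthalpy comes next, with a 48.5 kcal/mol barrier in enthalpy above the reactant at its lowest located minimum at ωB97M-V/def2-TZVP//B3LYP-D3(BJ)/def2-SVP in the gas phase. The step to free energy brings a 48.1 kcal/mol barrier in free energy (harmonic, 1 atm) above the reactant at its lowest located minimum at ωB97M-V/def2-TZVP//B3LYP-D3(BJ)/def2-SVP in the gas phase. The low modes treated after Grimme give a 48.0 kcal/mol barrier in free energy (low modes after Grimme, 1 atm) above the reactant at its lowest located minimum at ωB97M-V/def2-TZVP//B3LYP-D3(BJ)/def2-SVP in the gas phase. For the other standard state, the harmonic treatment gives a 48.1 kcal/mol barrier in free energy (harmonic, 1 M) above the reactant at its lowest located minimum at ωB97M-V/def2-TZVP//B3LYP-D3(BJ)/def2-SVP in the gas phase, and the Grimme treatment gives a 48.0 kcal/mol barrier in free energy (low modes after Grimme, 1 M) above the reactant at its lowest located minimum at ωB97M-V/def2-TZVP//B3LYP-D3(BJ)/def2-SVP in the gas phase.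

So far the zero has stayed put. The minimum at the reactant end of the path is a starting point of its own, and counted from it the calculation has a 50.9 kcal/mol barrier in electronic energy above the minimum at the reactant end of the path at ωB97M-V/def2-TZVP//B3LYP-D3(BJ)/def2-SVP in the gas phase.

That leaves the place where the step leads. The path ends with a reaction energy in electronic energy between the minima at the two ends of the path at ωB97M-V/def2-TZVP//B3LYP-D3(BJ)/def2-SVP in the gas phase that comes to 3.8 kcal/mol. The same two ends also show a reaction energy in electronic energy between the minima at the two ends of the path at B3LYP-D3(BJ)/def2-SVP in the gas phase that comes to 3.3 kcal/mol. The products and reactant as separate molecules show a reaction energy in electronic energy between the separate, relaxed molecules of the two sides at ωB97M-V/def2-TZVP//B3LYP-D3(BJ)/def2-SVP in the gas phase that comes to 5.8 kcal/mol. The blind forecast of -6.0 kcal/mol for the reaction energy in electronic energy between the separate, relaxed molecules of the two sides at ωB97M-V/def2-TZVP//B3LYP-D3(BJ)/def2-SVP in the gas phase lies 11.8 kcal/mol under the calculated value.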